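`CCO[C@H:1]1[O:4][CH:5]=[C:7]1C`

O4-C1, O4-C5, C7-C1 and C5-C7 are the bonds to watch in `CCO[C@H:1]1[O:4][CH:5]=[C:7]1C>>CCO/[CH:1]=[C:7](\C)[CH:5]=[O:4]`. The step drawn here, read from left to right, is a four-electron ring opening of a 2H-oxete. Of these four bonds, O4-C1 breaks. O4-C5 rises to a double bond. C7-C1 rises to a double bond. C5-C7 drops to a single bond. No new bond forms between atoms that start unbonded: C1, C7, C5 and O4 stay linked in that sequence, and the loss of O4-C1 opens the link between the two ends of that sequence.

What, then, is the reactant? It is a four-membered ring of C1, O4, C5 and C7. The ring holds one carbon-carbon double bond, C5-C7, and one ring oxygen, O4, which is bonded to C1 and C5. C1 is the saturated ring carbon and a stereocentre, drawn with a defined configuration.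

What sits on the reacting atoms? C1 carries an ethoxy group and one hydrogen, so this carbon is bonded to two oxygens: O4 in the ring and the oxygen of the ethoxy group. C7 carries a methyl group and no hydrogen. C5 carries one hydrogen. O4 carries nothing beyond its two ring bonds.

What is the product? It is an open chain, an unsaturated aldehyde. O4 is now the carbonyl oxygen and C5 the aldehyde carbon, still bearing its hydrogen. C7 is an alkene carbon with the methyl group, and C1 is an alkene carbon with the ethoxy group and its hydrogen. The two double bonds are joined through C5-C7. The stereocentre at C1 is gone, and the product is drawn instead with a defined alkene geometry: the ethoxy group and the methyl group stand cis across C7-C1.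

Do the substituents take part in the bond changes? The ethoxy group and the methyl group are carried through as they are, each on the carbon where it started.

How far along the path from this ring to this chain does the saddle point lie, and where does that place the step among its like?

How far a bond has come means the share that it has made of its change in Wiberg bond order between the path's two ends; energies are electronic, at B3LYP-D3(BJ)/def2-SVP, in the gas phase, counted from the minimum at the reactant end of the path. 12.0 kcal/mol up to the saddle point, -29.5 kcal/mol from end to end of the path. The saddle point has O4-C1 at 1.99 Å (bond order 0.44). The breaking bond has come 53% of its way at the saddle point; the 209 steps of its class computed alike show a median of 48%, eight of ten between 45% and 57%: this step lies inside that span. Cut in two at their median reaction energy, -27.6 kcal/mol, these steps part so: the more downhill half has its saddle points at a median of 48%, the other half at 50%: in this class the two halves do not part clearly; this step is of the more downhill half. Three classes computed alike, in the order of their median reaction energies, each with that median and with the median of how far the bonds have come at its saddle points: 273 steps of the kind a 1,3-dipolar cycloaddition of a nitrile imine to an alkene: -56.0 kcal/mol, 23%; this step's own class, 209 steps: -27.6 kcal/mol, 48%; 58 steps of the kind a 1,5-electrocyclisation of a vinyldiazo compound to a 3H-pyrazole: -2.4 kcal/mol, 41%. At the more reliable ωB97M-V/def2-TZVP the median reaction energy for the 1,5-electrocyclisation of a vinyldiazo compound to a 3H-pyrazole would be about -9 kcal/mol in place of -2.4 kcal/mol.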